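In `C[CH:6](N)[NH:2][CH:5]=[O:1]>>[H]/[N:2]=[CH:5]/[O:1][CH:6](C)N`, C6-O1 has to be made and C6-N2 has to be broken. The class of this step gathers steps that start from one molecule, drawn from two public data sets and recomputed at one level, in each of which, as here, a carbon-oxygen bond forms, a carbon-nitrogen bond breaks, a carbon-nitrogen single bond becomes a double bond and a carbon-oxygen double bond becomes a single bond. The sorting looks at the changing bonds and at which of them share an atom, at nothing beyond in the molecule; the members hold up to 10 non-hydrogen atoms.

What is the reactant? It is a formamide whose nitrogen, N2, carries one hydrogen and the carbon C6. C6 bears a methyl group, an amino group and one hydrogen. C5 is the formyl carbon: it bears one hydrogen and is double-bonded to O1.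

Where does C6 go? It passes from N2 to O1, and its methyl group, amino group and hydrogen go with it. The formyl carbon C5 stands between the two heteroatoms that exchange C6. N2-C5 rises to a double bond, and C5-O1 drops to a single bond.

What is new in the product? `[H]/[N:2]=[CH:5]/[O:1][CH:6](C)N` is an imidate ester of formic acid, with a carbon-nitrogen double bond and an oxygen that links two carbons. O1 now bears C5 and C6, and N2 bears only C5 and its hydrogen.

What do the reacting atoms form at the saddle point? There C6, N2, C5 and O1 form a ring of four atoms.

The two barriers are taken from the minimum at the reactant end of the path; one level serves throughout, B3LYP-D3(BJ)/def2-SVP in the gas phase, for geometries and harmonic frequencies too; in this class one molecule passes through the saddle point. At absolute zero the vibrations still hold energy, the zero-point energy; its change up to the saddle point corrects the electronic barrier. In electronic energy the barrier is 48.7 kcal/mol, with zero-point energy 46.1 kcal/mol: this step's correction comes to -2.6 kcal/mol. Among 111 steps of this class the correction runs from -2.8 kcal/mol to -1.6 kcal/mol in four cases of five, with -2.5 kcal/mol as its median; the step told here lies inside that range. With only the electronic barrier of a further step in hand: take off 2.5 kcal/mol, keep 0.9 kcal/mol as margin; at least four of five counted steps lay inside. For this step the median correction gives 46.2 kcal/mol, the computed barrier 46.1 kcal/mol: a gap of 0.1 kcal/mol, inside the margin.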